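Notes on one step, for later. Start with what the forecaster had in hand: the two structures, the bonds that change, the level and the medium. Hidden from it: every computed number.

The reaction as drawn is `CO[C:4]#[CH:2].c1ccc2c(c1)O[BH:1]O2>>CO[C:4](=[CH2:2])[B:1]1Oc2ccccc2O1`. Partner A is `[CH:2]#[C:4]OC`, which bears C2 and C4, and partner B is `[BH:1]1Oc2ccccc2O1`, which bears B1 and H1. As drawn, from left to right, this step is a hydroboration of an alkyne by a free monomeric borane, boron and hydrogen adding to one side over four centres.

Reading the drawing: C4 carries the methoxy oxygen and C2 is the terminal carbon. B1 carries H1 and two ring oxygens, and those oxygens sit on a benzene ring. C4-B1 and C2-H1 form, and B1-H1 breaks. C4-C2 is drawn triple on the left and double on the right. So the boron ends up on the carbon that bears the methoxy group, and the hydrogen ends up on the terminal carbon.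

Now the forecast. The forecaster reasoned that the lone pairs of the two ring oxygens would feed the empty boron orbital. It concluded that this boron would be a weak electrophile. Attack on the triple bond was thought to be costly for that reason. The forecaster also reasoned that the methoxy oxygen would push electron density toward the terminal carbon. That carbon would then be the natural place for the boron, and the hydrogen would naturally go to the oxygen-bearing carbon. The forecaster judged the orientation as drawn to be the inverted one. It argued that a cation-like centre would find no stabilisation here if the carbon-boron bond ran ahead of the hydrogen transfer. The hydrogen transfer should therefore be more advanced, and the whole transition state should be more synchronous. A barrier above that of a simple borane was expected, and above that of the opposite orientation as well. The boron-hydrogen bond should be appreciably stretched, and the forming carbon-boron bond should still be long. The transition state was expected to stand at the middle of the path.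

Now the calculation, with the height of the climb at the front. Unless something else is named, an energy here is an electronic energy at ωB97M-V/def2-TZVP on geometries from B3LYP-D3(BJ)/def2-SVP in the gas phase, and a barrier is counted from the complex of the two partners. With the saddle point and the minima on both sides kept as optimised at B3LYP-D3(BJ)/def2-SVP, the barrier in electronic energy above the complex of the two partners in the gas phase comes to 30.7 kcal/mol at B3LYP-D3(BJ)/def2-SVP, 24.5 kcal/mol at PBE0-D3(BJ)/def2-SVP, 29.4 kcal/mol at ωB97X-D/def2-SVP, 33.3 kcal/mol at ωB97X-D/def2-TZVP and 33.1 kcal/mol at ωB97M-V/def2-TZVP. The blind forecast of 26.0 kcal/mol for the barrier in electronic energy above the complex of the two partners at ωB97M-V/def2-TZVP//B3LYP-D3(BJ)/def2-SVP in the gas phase was 7.1 kcal/mol too low.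

For the step as a whole, the two ends of the path are separated by a -50.4 kcal/mol reaction energy in electronic energy between the minima at the two ends of the path at ωB97M-V/def2-TZVP//B3LYP-D3(BJ)/def2-SVP in the gas phase. Two continuum models of solvent come next. Going from the gas phase to the SMD (solvation model based on density) continuum model of acetonitrile at B3LYP-D3(BJ)/def2-SVP, in electronic energy, lowers the barrier, counted from the separated molecules, by 1.1 kcal/mol. Going from the gas phase to the SMD (solvation model based on density) continuum model of toluene at B3LYP-D3(BJ)/def2-SVP, in electronic energy, moves the barrier, counted from the separated molecules, by 0.6 kcal/mol, which counts as about the same.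

What about the frontier orbitals of the two partners? Here the gap from the HOMO of partner A to the LUMO of partner B at B3LYP-D3(BJ)/def2-SVP, 6.0 eV, is smaller than the gap from the HOMO of partner B to the LUMO of partner A at B3LYP-D3(BJ)/def2-SVP, 8.1 eV. Bond orders are Wiberg bond orders in the IAO basis and charges are IAO charges, at B3LYP-D3(BJ)/def2-SVP. At the saddle point the charge has moved between the molecules: partner A has given up 0.30 e of charge at the transition state, and partner B has taken up 0.30 e of charge at the transition state.

On to the geometry. The saddle point has a single imaginary frequency of 640i cm-1. In that mode, C2-H1 makes up 80% of the stretching of the three forming and breaking bonds in the imaginary mode. The other two shares are these: C4-B1 makes up 17% of the stretching of the three forming and breaking bonds in the imaginary mode, and B1-H1 makes up 2% of the stretching of the three forming and breaking bonds in the imaginary mode.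

Take the new carbon-boron bond. The product has a C4-B1 distance of 1.56 Å at the product end of the path, and the optimised saddle point has a C4-B1 distance of 1.74 Å at the transition state. The forecast of 1.72 Å for C4-B1 was 0.02 Å too short, which counts as a hit.

Then the bond that breaks. The path starts from a B1-H1 distance of 1.19 Å at the reactant end of the path and reaches a B1-H1 distance of 1.25 Å at the transition state. The forecast of 1.40 Å for B1-H1 was 0.15 Å too long.

The hydrogen's new partner is C2. The product has a C2-H1 distance of 1.09 Å at the product end of the path, and the saddle point has a C2-H1 distance of 1.73 Å at the transition state.

Lengths are one measure, and the bonding itself is another. The saddle point carries a bond order of 0.56 for C4-B1, a bond order of 0.16 for C2-H1 and a bond order of 0.69 for B1-H1. How far has each bond come? C4-B1 has made 55% of its change in bond order. C2-H1 has made 16% of its change in bond order, and B1-H1 has made 28% of its change in bond order. At the transition state, C4-B1 is further along than C2-H1, and at the transition state, B1-H1 is less advanced than C4-B1. On average the three forming and breaking bonds stand at 33% of their change in bond order at the transition state. The same structure has a synchronicity of 0.67 at the transition state. The hydrogen transfer is thus less advanced, and the transition state less synchronous, than the forecaster expected. The path has a single stage. The blind forecast that the transition state would be central does not hold: the transition state is early.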